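`CCS[C:1](=O)[O:7]/[CH:8]=[CH:4]\[CH:5]=[N:2]\C>>CCS[C:1](=O)[N:2](C)/[CH:5]=[CH:4]\[CH:8]=[O:7]`

`CCO[C:1](=O)[O:7]/[CH:8]=[CH:4]\[CH:5]=[N:2]\C>>CCO[C:1](=O)[N:2](C)/[CH:5]=[CH:4]\[CH:8]=[O:7]`

The pair shown is made of two reactions of a single class: from left to right as drawn, a 1,5-shift of an acyl group from oxygen to nitrogen each time.

The ethylthio member and the ethoxy member are built on one frame: a carbonyl carbon, C1, and an open chain of five atoms, O7, C8, C4, C5 and N2, with a methyl group on N2. On the left-hand side of each reaction, C1 is attached to the enol oxygen O7 at one end of the chain, and the other end is an imine. On the right-hand side, C1 is attached to N2, and the end of the chain that holds O7 is an aldehyde group. The right-hand side has the N2-C1 bond, which the left-hand side lacks, and the O7-C1 bond is gone. Along the chain, C8-O7 and C5-C4 each rises to a double bond, while N2-C5 and C4-C8 each drops to a single bond.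

One group separates the two members: ethylthio in the one, ethoxy in the other. It sits on C1 on both sides, directly on an atom whose bonds change, beside O7 on the left-hand side and beside N2 on the right-hand side. Its sulfur in the ethylthio member and its oxygen in the ethoxy member is the atom bonded to C1, and the ethyl carbons lie beyond that atom.

One definition serves both members: right-hand side less left-hand side, taken between the reactant and the product, each at its lowest located minimum; lower means further towards the negative; at 1.0 kcal/mol or less apart, two reaction energies are too close to call; the same structures, optimised at B3LYP-D3(BJ)/def2-SVP, are used for both kinds of energy, and the harmonic frequencies come from that level; only the kind of energy changes; level and medium stay B3LYP-D3(BJ)/def2-SVP and the gas phase; free energy is meant at 298.15 K, with each molecule as an ideal gas at 1 atm. The ethylthio member has a reaction energy of -10.2 kcal/mol in electronic energy, the ethoxy member one of -12.3 kcal/mol; the two differ by 2.1 kcal/mol, with the ethoxy member the lower. In free energy the reaction energy of the ethylthio member is -9.0 kcal/mol and that of the ethoxy member -11.5 kcal/mol; the difference comes to 2.5 kcal/mol, and the lower value belongs to the ethoxy member. The ethoxy member's reaction energy less the ethylthio member's equals the energy of an exchange on paper, in which the ethoxy member's reaction runs forwards and the ethylthio member's backwards. From electronic energy to free energy, +1.2 kcal/mol is the shift of the ethylthio member's reaction energy and +0.8 kcal/mol that of the ethoxy member's; the difference was -2.1 kcal/mol and becomes -2.5 kcal/mol: a change of 0.4 kcal/mol. Within the class (168 counted pairs from 147 reactions), 0.6 kcal/mol is the median size of a difference's change, 1.5 kcal/mol that of a reaction energy's shift; in eight pairs out of ten the change is 1.1 kcal/mol or less; ranking is possible in electronic energy for 107 pairs: in free energy the ranking comes out the same in 98, opposite in none, too close to call in 9; this pair is part of that count. On a further pair from this class, the difference in electronic energy is kept as the estimate in free energy, with 1.1 kcal/mol either way covering eight cases out of ten; the ranking is kept in 98 of 107 ranked pairs; for a single reaction energy the median shift is 1.5 kcal/mol, two times the difference's 0.6 kcal/mol or more; agreement between the two settings is counted; the accuracy of the harmonic treatment is a separate matter. In this pair the difference changes by 0.4 kcal/mol, within the rule's 1.1 kcal/mol; in electronic energy as in free energy, the lower reaction energy belongs to the ethoxy member.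

How often such an estimate holds was counted on some computed cases of the class; for further cases it may hold less often.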